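Notes to self, straight from the drawing: `Brc1ccc(-c2ccc[c:7]([N+:6]#[C-:8])c2)cc1>>Brc1ccc(-c2ccc[c:7]([C:8]#[N:6])c2)cc1`. On the left, C7 is a carbon of a benzene ring, N6 is the nitrogen on it, and C8 is the terminal carbon on N6. As drawn, from left to right, this step is a rearrangement of an isocyanide to a nitrile.

The reactant, `[C-:8]#[N+:6][c:7]1cccc(-c2ccc(Br)cc2)c1`, is two benzene rings joined through one carbon-carbon single bond. Start with the ring that holds C7. The carbon of that link stands meta to C7, with one ring carbon between them, and the two ring positions right next to C7 carry hydrogen and nothing else. The second ring has a bromine para to the link.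

Now the group itself. N6 is bonded to C7 by a single bond and to C8 by a triple bond, and as drawn it has a formal plus charge. C8 has a formal minus charge and bears no hydrogen and no further substituent. The two charges sit on neighbouring atoms and cancel, so the molecule is neutral overall.

Two bonds change: one breaks and one forms. C7-N6 breaks. C7-C8 forms. The triple bond between the two atoms of the group is there on both sides of the arrow, and the bromine, the link between the rings and every ring hydrogen are untouched as drawn.

In the product, `[N:6]#[C:8][c:7]1cccc(-c2ccc(Br)cc2)c1`, what is new is the C7-C8 bond: C7 now bears C8, C8 carries the triple bond to N6, N6 is the terminal atom, and both formal charges are gone.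

The geometries come from B3LYP-D3(BJ)/def2-SVP; the barriers, electronic energies in the gas phase, count from the reactant at its lowest located minimum.

-5.0 kcal/mol: by so much this step's barrier moves from B3LYP-D3(BJ)/def2-SVP, 42.2 kcal/mol, to ωB97M-V/def2-TZVP, 37.2 kcal/mol.

Among the 192 steps of its class computed alike the median move is -5.0 kcal/mol; between -5.7 kcal/mol and -4.8 kcal/mol lie eight of ten: this step lies inside that span.

The barrier at B3LYP-D3(BJ)/def2-SVP with the class's median added came within 0.7 kcal/mol of the barrier at ωB97M-V/def2-TZVP in eight of ten or more of these steps: allow for as much on a next step of the class.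

For this step the sum is 37.2 kcal/mol and the barrier at ωB97M-V/def2-TZVP 37.2 kcal/mol: 0.0 kcal/mol apart, within the allowance.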